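Note to self, start with the groups on and next to the reacting atoms, straight off the drawing: `COC[C:8]1=[C:6](Cl)[C@@H:2]2CC[C@H:4]1[C:7]2=[O:3]>>COC[C:8]1=[CH:4]CC[CH:2]=[C:6]1Cl.[C-:7]#[O+:3]`. As drawn, from left to right, this step is a cheletropic loss of carbon monoxide from a cyclic ketone to a diene. The reactant is a bicyclic ketone: a six-membered carbon ring bridged across C2 and C4 by the carbonyl carbon C7, which has O3 double-bonded to it. Each bridgehead, C2 and C4, carries one hydrogen and is joined to a ring methylene. Next to C2 stands C6, which bears chlorine. Next to C4 stands C8, which bears a methoxymethyl group. C6 and C8 share the double bond of the reactant ring. Two bonds break: C2-C7 breaks and C4-C7 breaks. C7 and O3 come away as carbon monoxide, drawn with a triple bond, a formal negative charge on C7 and a formal positive charge on O3. In the six-membered ring, C2-C6 rises to a double bond, C8-C4 rises to a double bond, and C6-C8 drops to a single bond. The geometries are those optimised in the gas phase, and a solvent model enters by single-point energies on them; every barrier is taken from the reactant at its lowest located minimum; the barriers told here are electronic energies, all at B3LYP-D3(BJ)/def2-SVP. In a conductor-like polarizable continuum model of acetonitrile this step's barrier is 36.3 kcal/mol; in the SMD (solvation model based on density) continuum model of acetonitrile it is 37.4 kcal/mol; the shift with the change of model is +1.1 kcal/mol. With 453 steps of this class counted, the same change of model shifts the barrier by +1.3 kcal/mol in the median, and by +1.0 kcal/mol to +2.1 kcal/mol in eight of ten; this step belongs to those counted and lies within that span. Should a further step of the class come up, the barrier in the conductor-like model of acetonitrile plus 1.3 kcal/mol serves as the estimate of the one in the SMD model of acetonitrile, plus or minus 0.8 kcal/mol (so far does the span reach from its median); the margin takes up the spread of the shift: how near a continuum model comes to a real solvent is another matter; with 0.8 kcal/mol of margin on 1.3 kcal/mol, eight cases of ten share the sign of the shift, while its size runs from +1.0 kcal/mol to +2.1 kcal/mol. This step's barrier by the rule is 36.3 kcal/mol plus 1.3 kcal/mol, which is 37.6 kcal/mol; the barrier computed in the SMD model of acetonitrile is 37.4 kcal/mol, and that leaves 0.2 kcal/mol, inside the margin; the barrier in the conductor-like model of acetonitrile, left as it is, lies 1.1 kcal/mol from the value computed in the SMD model of acetonitrile.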